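The diene `[CH2:1]=[CH:7]/[CH:5]=[CH:3]\OC` carries a methoxy group on C3, one end of its four-carbon chain C3, C5, C7, C1, while the other end, C1, is an unsubstituted methylene. In the partner `O=C/[CH:2]=[CH:9]/Cl` the aldehyde group sits on C2 and the chlorine on C9. As drawn, C1-C2 forms and C3-C9 forms. C7-C5 rises to a double bond, while each of C1-C7, C5-C3 and C2-C9 drops to a single bond. The product `CO[C@@H]1C=CC[C@@H](C=O)[C@@H]1Cl` is a cyclohexene with methoxy, chloro and aldehyde groups on three neighbouring ring carbons. The reacting atoms form a ring of six atoms at the transition state, which is endo, with the diene s-cis.

From the structures one would expect a moderate climb for a methoxy diene meeting an aldehyde-bearing alkene. The forecaster reasoned that C1 should be the most nucleophilic diene carbon and C9 the most electrophilic carbon of the alkene, so that this orientation would leave the strongest termini unpaired. It reasoned that the methoxy group on the inner side of the folded diene would add a further cost. For the reaction energy the forecaster expected a large release from turning two pi bonds into two sigma bonds, which the adjacent methoxy and chloro groups should trim.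

A convention comes before any energy: what follows is electronic energy at ωB97M-V/def2-TZVP on geometries from B3LYP-D3(BJ)/def2-SVP in the gas phase wherever nothing else is named, with each barrier counted from the separated molecules. For the saddle point the calculation finds a 23.0 kcal/mol barrier in electronic energy above the separated molecules at ωB97M-V/def2-TZVP//B3LYP-D3(BJ)/def2-SVP in the gas phase. The blind forecast of 23.0 kcal/mol for the barrier in electronic energy above the separated molecules at ωB97M-V/def2-TZVP//B3LYP-D3(BJ)/def2-SVP in the gas phase came out exactly right, which counts as a hit. The product side gives a -42.9 kcal/mol reaction energy in electronic energy between the separate, relaxed molecules of the two sides at ωB97M-V/def2-TZVP//B3LYP-D3(BJ)/def2-SVP in the gas phase. On that quantity, the blind forecast of -36.0 kcal/mol for the reaction energy in electronic energy between the separate, relaxed molecules of the two sides at ωB97M-V/def2-TZVP//B3LYP-D3(BJ)/def2-SVP in the gas phase came out 6.9 kcal/mol too high.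

The starting point of the count is the next variable. Before reacting, the two molecules form a complex, and from it the same saddle point stands as a 26.1 kcal/mol barrier in electronic energy above the complex of the two partners at ωB97M-V/def2-TZVP//B3LYP-D3(BJ)/def2-SVP in the gas phase. At the level of the geometries, counted from the complex of the two partners the barrier in electronic energy at B3LYP-D3(BJ)/def2-SVP in the gas phase is 5.8 kcal/mol higher than counted from the separated molecules. Keep basis-set superposition in mind: with a double-zeta basis, partners that sit close use each other's basis functions, so the complex and the saddle point both come out a few kcal/mol too low relative to the separated molecules.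

The remaining variable is the level of theory on unchanged geometries: with the saddle point and the minima on both sides kept as optimised at B3LYP-D3(BJ)/def2-SVP, the barrier in electronic energy above the separated molecules in the gas phase comes to 16.0 kcal/mol at B3LYP-D3(BJ)/def2-SVP, 28.0 kcal/mol at B3LYP/6-31G(d), 15.9 kcal/mol at B3LYP-D3(BJ)/6-31G(d), 25.9 kcal/mol at ωB97X-D/def2-TZVP and 23.0 kcal/mol at ωB97M-V/def2-TZVP. Taken one by one, set against B3LYP-D3(BJ)/def2-SVP, B3LYP/6-31G(d)//B3LYP-D3(BJ)/def2-SVP raises the barrier, counted from the separated molecules, by 12.0 kcal/mol, both in electronic energy in the gas phase. Next, set against B3LYP-D3(BJ)/def2-SVP, B3LYP-D3(BJ)/6-31G(d)//B3LYP-D3(BJ)/def2-SVP moves the barrier, counted from the separated molecules, by 0.1 kcal/mol, which counts as about the same, both in electronic energy in the gas phase. Finally, set against B3LYP-D3(BJ)/def2-SVP, ωB97X-D/def2-TZVP//B3LYP-D3(BJ)/def2-SVP raises the barrier, counted from the separated molecules, by 10.0 kcal/mol, both in electronic energy in the gas phase.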